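Reading `C[N-:4][N+:8]#[C:2]c1ccccc1.OC[C:3]#[CH:1]>>C[n:4]1[n:8][c:2](-c2ccccc2)[c:3](CO)[cH:1]1`, the bonds to make are C2-C3 and N4-C1. As drawn, from left to right, this step is a 1,3-dipolar cycloaddition of a nitrile imine to an alkyne. The nitrile imine, `C[N-:4][N+:8]#[C:2]c1ccccc1`, has C2, N8 and N4 as its reacting atoms. C2 carries the phenyl ring and is drawn with a triple bond to N8, which bears the formal positive charge. N8 is joined by a single bond to N4, which bears the formal negative charge and a methyl group. The alkyne, `[CH:1]#[C:3]CO`, has a terminal triple bond between C1, which carries one hydrogen, and C3, which carries the hydroxymethyl group. The product, `C[n:4]1[cH:1][c:3](CO)[c:2](-c2ccccc2)[n:8]1`, holds a new pyrazole ring of five atoms. C2-N8 and C3-C1 are ring bonds there, and the formal charges are gone. C2 and C3 are now neighbouring ring carbons bearing the phenyl ring and the hydroxymethyl group, while N4 bears the methyl group and C1 its hydrogen. Gas phase, electronic energies, barriers from the complex of the two partners; the geometries come from B3LYP-D3(BJ)/def2-SVP. The barrier of this step: 7.1 kcal/mol at B3LYP-D3(BJ)/def2-SVP; 9.1 kcal/mol at ωB97M-V/def2-TZVP; the move, +2.0 kcal/mol. The median move among 121 steps of its class computed alike is +1.7 kcal/mol; between +0.7 kcal/mol and +2.5 kcal/mol fall eight of ten moves: this step lies inside that span. The class's median added to the barrier at B3LYP-D3(BJ)/def2-SVP estimates the barrier at ωB97M-V/def2-TZVP for a next step computed alike, 1.0 kcal/mol being the allowance: no fewer than eight of ten counted steps lay within the allowance. This step's own barriers, 7.1 kcal/mol at B3LYP-D3(BJ)/def2-SVP and 9.1 kcal/mol at ωB97M-V/def2-TZVP, differ by 2.0 kcal/mol; after the median is added the sum, 8.8 kcal/mol, stands 0.3 kcal/mol away, within the allowance. The 121 steps counted include this step.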